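`FC(F)(F)[C:9]([CH:4]=[CH2:7])=[CH2:1].C1CC1[CH:6]=[O:2]`

Notes to self, reading the drawing. The trifluoromethyl group sits on C9, an inner carbon of the diene `FC(F)(F)[C:9]([CH:4]=[CH2:7])=[CH2:1]`. C9 is double-bonded to the methylene end C1 and single-bonded to C4, the other inner carbon, which bears one hydrogen. C4 is double-bonded to the second methylene end, C7. So the trifluoromethyl group stands right next to C1, two bonds from it, and C1 and C7 themselves carry hydrogens alone.

The partner is the aldehyde `C1CC1[CH:6]=[O:2]`. Its carbonyl carbon C6 bears one hydrogen and a cyclopropyl group, and it is double-bonded to O2, which carries no substituent. The cyclopropyl group therefore sits directly on a reacting carbon. Its ring has three carbons, and none of its bonds changes in the drawing.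

Now what happens at these atoms. The new bond C1-C6 forms between the methylene end on the substituted carbon and the carbonyl carbon, and the new bond C7-O2 forms between the other methylene end and the oxygen. Two bonds form and none breaks as drawn. C1-C9 drops to a single bond, C4-C7 drops to a single bond, C6-O2 drops to a single bond, and C9-C4 rises to a double bond. At the transition state the reacting atoms form a ring of six atoms, and the shape is endo.

The product is `FC(F)(F)[C:9]1=[CH:4][CH2:7][O:2][C@@H:6](C2CC2)[CH2:1]1`, a ring of six atoms, five carbons and one oxygen. Going round it: C9, C4, C7, O2, C6, C1, and back to C9. The trifluoromethyl group stays on C9, now a ring alkene carbon. The cyclopropyl group stays on C6, now a stereocentre bonded to the ring oxygen, with its configuration drawn. C1 and C7 are ring methylenes.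

For this reaction's class there is a card, counted over 30 reactions that we computed ourselves; as drawn, each is a hetero-Diels-Alder reaction of a diene with a heterodienophile, and each has a path that joins its two ends; all of them pair a 2-substituted open-chain diene with an aliphatic aldehyde. The level is ωB97M-V/def2-TZVP//B3LYP-D3(BJ)/def2-SVP in the gas phase, the energies are electronic, and a barrier counts from the separated molecules. The card's barriers have a median of 27.0 kcal/mol; eight of ten lie between 19.1 kcal/mol and 29.4 kcal/mol. The card's test on itself: each member is left out in turn and given the median of the others; the mean absolute error is 2.6 kcal/mol, and 60% of the estimates lie within two kcal/mol. Left out in its turn, this reaction is given 27.0 kcal/mol. Its calculated barrier is 27.3 kcal/mol. Among the card's barriers this one lies inside the span that holds eight of ten. The estimate missed by 0.3 kcal/mol, too low; that is smaller than the card's mean error of 2.6 kcal/mol. At the saddle point, C1-C6 measures 2.03 Å to 2.10 Å in eight of ten of the card's reactions, 2.06 Å by the card's estimate and 2.06 Å in the calculation; C7-O2 measures 1.95 Å to 2.04 Å in eight of ten of the card's reactions, 2.00 Å by the card's estimate and 1.96 Å in the calculation. By how far its bonds have changed, this is a central transition state.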